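Question: for the endo addition of `[CH2:1]=[O+:2][O-:8]` to `O=[N+]([O-])/[CH:3]=[CH:7]/C1CC1`, follow the changing bonds along the reaction path and state where the transition state lies and how high the barrier is.

Two bonds have to be made. C1-C7 forms between the methylene carbon of the first reactant and the alkene carbon that bears the cyclopropyl group. O8-C3 forms between the terminal, negatively charged oxygen and the alkene carbon that bears the nitro group. No bond is broken outright. C1-O2 drops to a single bond, and C7-C3 drops to a single bond as well. With labels the reactants are `[CH2:1]=[O+:2][O-:8]` and `O=[N+]([O-])/[CH:3]=[CH:7]/C1CC1`. The atoms C1, O2 and O8 of the one and C3 and C7 of the other close a ring, so the product `O=[N+]([O-])[C@@H:3]1[O:8][O:2][CH2:1][C@H:7]1C1CC1` holds a five-membered ring with an oxygen-oxygen link, next to the cyclopropane that it keeps from the alkene. The nitro group and the cyclopropyl group stand on neighbouring ring carbons.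

Three things are open. Does the path pass through an intermediate? Where on it does the transition state lie? How high is the climb, and how does each of the two new bonds stand as the ring closes?

Two conventions are needed to begin with. For the bonds, by bond order is meant the Wiberg bond order in the IAO basis, by charge the IAO charge. For the energies, what follows is electronic energy at B3LYP-D3(BJ)/def2-SVP in the gas phase wherever nothing else is named, with each barrier counted from the complex of the two partners.

On the course of the reaction, the path runs in one stage. On the place of the saddle point, the transition state lies at 26% of the stretch of the path in which the bonds change, and judged by how far the bond changes have come, the transition state is early. The two contacts to look at there are those of the methylene carbon and of the terminal oxygen to the alkene: at 26% of the stretch of the path in which the bonds change the electronic energy at B3LYP-D3(BJ)/def2-SVP in the gas phase is 1.8 kcal/mol above the complex of the two partners, with C1-C7 at 2.37 Å (bond order 0.24), O8-C3 at 2.30 Å (0.20). The climb to the endo transition state comes out as a barrier in electronic energy above the complex of the two partners at B3LYP-D3(BJ)/def2-SVP in the gas phase that comes to 1.8 kcal/mol. A single-point energy on the same geometry yields a barrier in electronic energy above the complex of the two partners at ωB97M-V/def2-TZVP//B3LYP-D3(BJ)/def2-SVP in the gas phase that comes to 3.4 kcal/mol.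

Beyond the saddle point the thing to watch is how each new bond acquires its bond order. In the computed path C1-C7 reaches half of its change at 48% of the stretch of the path in which the bonds change, and O8-C3 reaches half of its change at 57% of that stretch. A point in the region of these two marks shows both distances side by side: at 51% of the stretch of the path in which the bonds change the electronic energy at B3LYP-D3(BJ)/def2-SVP in the gas phase is 3.6 kcal/mol below the complex of the two partners, with C1-C7 at 2.05 Å (bond order 0.56), O8-C3 at 2.05 Å (0.46).

What remains is the product end, where the ring of C1, O2, O8, C3 and C7 is closed and the lengths of the two new bonds can be read as those of ring bonds: at 99% of that stretch the energy is -50.0 kcal/mol, with C1-C7 at 1.58 Å (bond order 0.95), O8-C3 at 1.47 Å (0.95).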